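`C[N:3]1[C:1](=[O:9])[C:2](=[O:7])[CH:4]=[C:5]1c1cccc(C(F)(F)F)c1`

Start with the ring. N3 carries a methyl group and sits in a five-membered ring with C1, C2, C4 and C5. C1 is a carbonyl carbon, doubly bonded to O9, and it stands between N3 and C2. C2 is a second carbonyl carbon, doubly bonded to O7, so the two carbonyl groups are neighbours. C4 carries one hydrogen and is doubly bonded to C5, and C5 also carries a phenyl ring with a trifluoromethyl group in the meta position.

As drawn, the step is `C[N:3]1[C:1](=[O:9])[C:2](=[O:7])[CH:4]=[C:5]1c1cccc(C(F)(F)F)c1>>C/[N:3]=[C:5](\c1cccc(C(F)(F)F)c1)[CH:4]=[C:2]=[O:7].[C-:1]#[O+:9]`. The step drawn here, read from left to right, is a loss of carbon monoxide from a pyrrole-2,3-dione to an imidoylketene.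

C1 and O9 leave the ring as carbon monoxide. For that, two bonds break, N3-C1 and C1-C2. What stays behind is an open chain in which N3-C5 rises to a double bond, C4-C5 drops to a single bond and C2-C4 rises to a double bond; in the departing carbon monoxide, C1-O9 rises to a triple bond. O7 stays on C2, and the methyl group stays on N3. Three things stand open: the lengths and orders of the two breaking bonds, the height of the barrier, and the place of the transition state on the path.

Two conventions come in here. The level is B3LYP-D3(BJ)/def2-SVP in the gas phase and the energies are given in electronic energy, unless something else is named; a barrier is counted from the minimum at the reactant end of the path. Bond orders are Wiberg bond orders in the IAO basis and charges are IAO charges. What are the lengths and bond orders of N3-C1 and C1-C2 at the opening of the stretch in which the bonds change? At 2% of the stretch of the path in which the bonds change the electronic energy at B3LYP-D3(BJ)/def2-SVP in the gas phase is 8.6 kcal/mol above the minimum at the reactant end of the path, with N3-C1 at 1.42 Å (bond order 1.07), C1-C2 at 1.71 Å (0.78).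

The atoms to watch remain C1, N3 and C2. How high is the barrier on the way to carbon monoxide? The calculation gives a 45.0 kcal/mol barrier in electronic energy above the minimum at the reactant end of the path at B3LYP-D3(BJ)/def2-SVP in the gas phase. Beside it stands a 43.0 kcal/mol barrier in electronic energy above the minimum at the reactant end of the path at ωB97M-V/def2-TZVP//B3LYP-D3(BJ)/def2-SVP in the gas phase.

Where on the path does the transition state lie? The transition state lies at 56% of the stretch of the path in which the bonds change. Judged by how far the bond changes have come, the transition state is late. Along the path the bonds change in one stage.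

What joins C1 to N3 and to C2 at that place? At 56% of the stretch of the path in which the bonds change the electronic energy at B3LYP-D3(BJ)/def2-SVP in the gas phase is 45.0 kcal/mol above the minimum at the reactant end of the path, with N3-C1 at 2.09 Å (bond order 0.32), C1-C2 at 2.28 Å (0.24).

C1 and O9 stay bonded in both drawings. What lengths and orders do N3-C1 and C1-C2 reach at the close of the stretch? At 98% of that stretch the energy is 41.1 kcal/mol, with N3-C1 at 2.49 Å (bond order 0.12), C1-C2 at 2.82 Å (0.03). At 98% of that stretch the path is not yet at its end: the energy there lies 3.6 kcal/mol above the minimum at the product end of the path. The calculation finds a 37.5 kcal/mol reaction energy in electronic energy between the minima at the two ends of the path at B3LYP-D3(BJ)/def2-SVP in the gas phase. On the same geometries the more reliable ωB97M-V/def2-TZVP gives this step a reaction energy of +28.4 kcal/mol.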